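A: The forecaster saw the drawn structures, the list of bonds that change, and the method. It saw no energy and no geometry from the calculation.

B: What do the structures show?

A: The reactant is `C[C:9]1(C)[CH2:7][CH2:3][C:1]1=O`, a ring of four carbon atoms: C9, C1, C3 and C7. C9 bears two methyl groups, C1 is the carbonyl carbon, and C3 and C7 are methylene groups. The labelled reaction is `C[C:9]1(C)[C:1](=O)[CH2:3][CH2:7]1>>C[C:9](C)=[CH2:7].O=[C:1]=[CH2:3]`.

B: So two opposite ring bonds go.

A: Yes. C9-C1 breaks and C7-C3 breaks. C9-C7 rises to a double bond in `C=C(C)C`, and C3-C1 rises to a double bond in `C=C=O`.

B: How did the forecaster reason about the two breaking bonds?

A: The forecaster expected one of them to be more broken than the other at the saddle point. It reasoned that stretching C9-C1 would place radical or cationic character on a tertiary carbon supported by the two methyl groups. It thought that C1 could carry acyl-type character readily. Stretching C7-C3 would, in the forecaster's view, load a bare methylene carbon instead. The forecaster concluded that C9-C1 should be the longer bond and that C7-C3 should trail it.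

B: And the barrier?

A: The forecaster argued that much sigma bonding would have to be given up at the saddle point, so it expected a high climb. It thought that the two methyl groups should take something off that climb.

B: Position along the path?

A: The forecaster judged that both bonds would be stretched while neither fragment would yet have double-bond geometry. It guessed a central transition state.

B: Now the geometry. Where do the two bonds begin?

A: The calculation gives C9-C1 at 1.54 Å at the reactant end of the path and C7-C3 at 1.56 Å.

B: And at the saddle point?

A: There the calculation gives lengths of 1.79 Å for C9-C1 and 2.44 Å for C7-C3 at the transition state. The structure has a single imaginary frequency of 506i cm-1.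

B: Do bond orders tell which bond has changed further?

A: A word on definitions: charges are IAO charges and bond orders are Wiberg bond orders in the IAO basis, at B3LYP-D3(BJ)/def2-SVP. By that measure, the bond order of C7-C3 at the transition state, 0.34, is smaller than that of C9-C1, 0.56. In terms of progress, C9-C1 has covered 39% of the way to its product bond order at the transition state, and C7-C3 has covered 66% of the way to its product bond order. The forecaster's guess that C9-C1 would be the longer bond, with C7-C3 trailing it, does not hold.

B: Is there any intermediate on the way?

A: According to the calculation, the path has a single stage, and along the path C9-C1 lags behind C7-C3.

B: What about the motion across the saddle point?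

A: In the calculated mode, C9-C1 makes up 72% of the stretching of the two breaking bonds in the imaginary mode.

B: Then the energies. Under which convention?

A: Here, unless something else is named, an energy here is an electronic energy at ωB97M-V/def2-TZVP on geometries from B3LYP-D3(BJ)/def2-SVP in the gas phase, and a barrier is counted from the minimum at the reactant end of the path. The calculation gives a barrier of 57.1 kcal/mol in electronic energy above the minimum at the reactant end of the path at ωB97M-V/def2-TZVP//B3LYP-D3(BJ)/def2-SVP in the gas phase.

B: And the balance of the whole step?

A: The calculation gives a reaction energy of 22.3 kcal/mol in electronic energy between the minima at the two ends of the path at ωB97M-V/def2-TZVP//B3LYP-D3(BJ)/def2-SVP in the gas phase.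

B: Take the guesses one at a time, starting with the bond to the carbonyl carbon.

A: On that length, the blind forecast of 2.28 Å for C9-C1 at the transition state came out 0.49 Å too long.

B: The bond between the two methylene carbons?

A: There, the forecast of 2.02 Å for C7-C3 came out 0.42 Å too short.

B: The position?

A: The calculation finds that on average the two breaking bonds stand at 53% of their change in bond order, and the blind forecast that the transition state would be central holds: the saddle point is central.

B: And the height?

A: On the energy, the blind forecast of 52.0 kcal/mol for the barrier in electronic energy above the minimum at the reactant end of the path at ωB97M-V/def2-TZVP//B3LYP-D3(BJ)/def2-SVP in the gas phase came out 5.1 kcal/mol too low.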